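`N#C[C:8]1=[CH:6][CH:9]=[CH:7]C1.C[CH:5]=[O:2]>>C[C@@H:5]1[C@@:8]2(C#N)C[C@H:7]([CH:9]=[CH:6]2)[O:2]1`

`C[C:8]1=[CH:6][CH:9]=[CH:7]C1.C[CH:5]=[O:2]>>C[C@@:8]12C[C@@H:7]([CH:9]=[CH:6]1)[O:2][C@H:5]2C`

Taken from left to right as drawn, the one reaction is a hetero-Diels-Alder reaction of a diene with a heterodienophile and so is the other.

In both the cyano member and the methyl member, acetaldehyde stands on the left-hand side with a five-membered carbon ring that carries the double bonds C8-C6 and C9-C7; C5 and O2 are the carbonyl atoms of acetaldehyde. The right-hand side of each is one bicyclic molecule, in which a six-membered ring runs through C5, C8, C6, C9, C7 and O2. Two bonds form: C8-C5 and C7-O2 are new on the right-hand side. What is gone is double-bond character: C8-C6 drops to a single bond, C9-C7 drops to a single bond and C5-O2 drops to a single bond, while C6-C9 rises to a double bond. The two members differ in one group, the substituent on C8: a cyano group in the cyano member, a methyl group in the methyl member. On the left-hand side this group stands on a carbon of the C8-C6 double bond. On the right-hand side it stands on that same carbon, which also carries the new bond to C5: on each side, the group sits directly on an atom whose bonds change.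

Structures are not part of the comparison: reactants and products are the gas-phase ones in both media; the four reaction energies are electronic energies, computed at B3LYP-D3(BJ)/def2-SVP; a difference of 1.0 kcal/mol or less is too close to call; above that, the lower reaction energy is the more negative or less positive one; right-hand side less left-hand side, taken between the separate, relaxed molecules of the two sides: that is either member's reaction energy.

The cyano member has a reaction energy of -4.1 kcal/mol in the gas phase, the methyl member one of -8.1 kcal/mol: a difference of 4.0 kcal/mol, and the methyl member lies lower.

Taken in a conductor-like polarizable continuum model of toluene, the reaction energy is -2.3 kcal/mol in the cyano member's case and -6.7 kcal/mol in the methyl member's: the methyl member is lower in reaction energy by 4.4 kcal/mol.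

The methyl member's reaction energy less the cyano member's equals the energy of an exchange on paper, in which the methyl member's reaction runs forwards and the cyano member's backwards.

On going from the gas phase to the conductor-like model of toluene the reaction energy of the cyano member shifts by +1.8 kcal/mol, the one of the methyl member by +1.4 kcal/mol: the difference goes from -4.0 kcal/mol to -4.4 kcal/mol, a change of 0.4 kcal/mol.

Within the class (479 counted pairs from 470 reactions), by size, reaction energies shift by 1.1 kcal/mol in the median and differences change by 0.3 kcal/mol; eight in ten differences change by no more than 0.7 kcal/mol; a lower member is named in the gas phase in 337 pairs; in the conductor-like model of toluene that member stays lower in 324, gives way in none, and the call is too close in 13; that count includes this pair.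

For a pair of the class that was not counted, take the difference in the conductor-like model of toluene to be its value in the gas phase: within 0.7 kcal/mol of that value eight times out of ten; the lower member stays the lower in 324 of 337 pairs that can be ranked; single reaction energies are shifted at least twice as much, 1.1 kcal/mol against 0.3 kcal/mol in the median; agreement between the two settings is counted; the accuracy of the continuum model is a separate matter.

For this pair the rule is off by 0.4 kcal/mol, a miss within the 0.7 kcal/mol that covers eight pairs in ten; the methyl member stays the lower member, in the gas phase and in the conductor-like model of toluene.

How often such an estimate holds was counted on some computed cases of the class; for further cases it may hold less often.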